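`C1C[C:2](=[O+:3][O-:9])C1.COC(=O)CC[NH2:6]`

The carbon C2 stands between two methylene groups and bears a doubly bonded O3, which carries a formal positive charge and is joined to O9, the atom with the formal negative charge; N6 ends a two-carbon chain capped by a methyl ester group and bears H6 and a further hydrogen: `C1C[C:2](=[O+:3][O-:9])C1.COC(=O)CC[NH2:6]>>COC(=O)CC[NH:6][C:2]1([O:3][OH:9])CCC1`. The step drawn here, read from left to right, is an addition of an N-H bond across a carbonyl oxide. The left side holds two molecules: the carbonyl oxide, whose carbon framework is a four-membered ring, and the amino ester. The right side holds one molecule that contains both. Two bonds are new on the product side: C2-N6 joins the amine nitrogen to the ring carbon, and O9-H6 forms at the terminal oxygen. N6-H6 is lost, and H6 passes from N6 to O9. C2-O3 drops to a single bond, and the formal charges on O3 and O9 are gone. In the product, C2 is a ring carbon with single bonds to N6 and O3. O9 ends a hydroperoxy group attached to C2 through O3. N6 bears C2, the ester-capped chain and one hydrogen. All energies are electronic energies in the gas phase; reaction energies are differences between the separate, relaxed molecules of the two sides; one set of geometries, optimised at B3LYP-D3(BJ)/def2-SVP, serves both levels. At B3LYP-D3(BJ)/def2-SVP this step's reaction energy is -56.0 kcal/mol; at B3LYP-D3(BJ)/def2-TZVP it is -45.2 kcal/mol; that is a shift of +10.8 kcal/mol. Within the class, over 41 counted steps, the shift has a median of +8.1 kcal/mol, eight of ten from +7.1 kcal/mol to +9.2 kcal/mol; among those counted, this step lies over that span. On a further step of the class, add 8.1 kcal/mol to its reaction energy at B3LYP-D3(BJ)/def2-SVP to estimate the one at B3LYP-D3(BJ)/def2-TZVP; 1.1 kcal/mol is the margin, as far as that span reaches from the median; what the margin covers is the shift's spread among the counted steps, not the error of either level. For this step the rule yields -56.0 kcal/mol plus 8.1 kcal/mol, that is -47.9 kcal/mol, against -45.2 kcal/mol at B3LYP-D3(BJ)/def2-TZVP, a gap of 2.7 kcal/mol, outside the margin; taken over unchanged, the value at B3LYP-D3(BJ)/def2-SVP would lie 10.8 kcal/mol from the one at B3LYP-D3(BJ)/def2-TZVP. With the geometries unchanged, a better level, ωB97M-V/def2-TZVP, gives this step a reaction energy of -52.9 kcal/mol.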